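Which bonds change in the step `[CH:9]#[CH:6].COCO[BH:2]OCOC>>COCO[B:2](OCOC)[CH:9]=[CH2:6]`, and what stands at its reacting atoms on each side?

On the left, C9 and C6 are the two carbons of acetylene; each bears one hydrogen and the other carbon, and only the labels tell them apart. The second molecule on the left is a borane: B2 carries H2 and two methoxymethoxy groups, each bound to boron through an oxygen, and it has no carbon among its three neighbours.

The step drawn here, read from left to right, is a hydroboration of an alkyne by a free monomeric borane, boron and hydrogen adding to one side over four centres.

The right side holds a single molecule that contains every atom of the two reactants, a borane with an ethenyl group on boron. C9-B2 is a new bond between carbon and boron. C6-H2 is a new bond between carbon and hydrogen. The B2-H2 bond is gone. C9-C6, a triple bond in acetylene, is drawn as a double bond in the product. In the product, C9 bears B2, C6 and one hydrogen. C6 is a methylene end, with the former H2 and one further hydrogen beside C9. B2 has C9 and the two oxygens of the methoxymethoxy groups as its three neighbours.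

Only the level of the energy changes: the geometries are those of B3LYP-D3(BJ)/def2-SVP; by reaction energy is meant the difference between the separate, relaxed molecules of the two sides; the comparison is of electronic energies in the gas phase. This step's reaction energy is -50.1 kcal/mol at B3LYP/def2-SVP and -54.3 kcal/mol at B3LYP-D3(BJ)/def2-SVP; that is a shift of -4.2 kcal/mol. In this class, with 104 steps counted, the shift has its median at -5.3 kcal/mol; -8.0 kcal/mol to -4.2 kcal/mol holds eight of ten; among those counted, this step lies at the upper end of that span. With a further step of this class in hand, take 5.3 kcal/mol off the value at B3LYP/def2-SVP, and the result estimates its reaction energy at B3LYP-D3(BJ)/def2-SVP, allowing 2.7 kcal/mol, that span's farthest reach from its median; what the margin covers is the shift's spread among the counted steps, not the error of either level. Worked on this step, -50.1 kcal/mol less 5.3 kcal/mol makes -55.4 kcal/mol; the value computed at B3LYP-D3(BJ)/def2-SVP is -54.3 kcal/mol, 1.1 kcal/mol away, inside the margin.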